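Good morning, everyone. Start with me at the reactant end of the path, with the molecule exactly as drawn: `CC(=O)C(=C(C)C)[N+](=O)[O-]`. Here is the whole reaction, with the reacting atoms labelled: `C[C:3](=[O:6])/[C:2]([N+](=O)[O-])=[C:1](/C)[CH3:5]>>C/[C:3]([OH:6])=[C:2](\[N+](=O)[O-])[C:1](C)=[CH2:5]`.

Read the left side from the carbonyl end. C3 carries a methyl group and a double bond to O6, and a single bond joins it to C2. C2 carries the nitro group and a double bond to C1. C1 carries two methyl groups, and the carbon of one of them is C5. H5 is one of the three hydrogens on C5.

Now read the right side. The former H5 is bonded to O6, and O6 is a hydroxyl oxygen on C3. C3 is doubly bonded to C2, and C1 is doubly bonded to C5, a methylene end. The nitro group stays on C2, the other methyl group stays on C1, and the methyl group on C3 stays where it was.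

So what kind of step do you have in front of you?

As drawn, from left to right, this step is a [1,5] sigmatropic shift of hydrogen from a methyl group, cis to the carbonyl group, to the oxygen of an enone or enal, giving a dienol.

Go through the changes with me. H5-C5 breaks and H5-O6 forms. Along the chain of C5, C1, C2, C3 and O6, you can see that C5-C1 rises to a double bond, C1-C2 drops to a single bond, C2-C3 rises to a double bond and C3-O6 drops to a single bond.

Fix the terms of our walk along the path: the level is B3LYP-D3(BJ)/def2-SVP in the gas phase, the energies are given in electronic energy and a barrier is counted from the minimum at the reactant end of the path, unless something else is named. For the bonds, the bond orders are of Wiberg's kind, in the IAO basis and the charges are IAO charges. The path runs in one stage.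

Take H5 with its two partners, C5 and O6. 24% of the way along the stretch of the path in which the bonds change, the electronic energy at B3LYP-D3(BJ)/def2-SVP in the gas phase lies 16.3 kcal/mol above the minimum at the reactant end of the path; H5-O6 measures 1.61 Å (bond order 0.11), H5-C5 measures 1.12 Å (0.78).

Where does the transition state lie? The transition state is reached at 44% of the stretch of the path in which the bonds change.

How high does it stand? The calculation gives a barrier that comes to 24.2 kcal/mol in electronic energy above the minimum at the reactant end of the path at B3LYP-D3(BJ)/def2-SVP in the gas phase. Beside it stands a barrier that comes to 28.6 kcal/mol in electronic energy above the minimum at the reactant end of the path at ωB97M-V/def2-TZVP//B3LYP-D3(BJ)/def2-SVP in the gas phase.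

And how far have the bond changes come at that saddle point? Judged by how far the bond changes have come at the transition state, 51% on average (under 40% early, over 60% late), the transition state is central; the per cent of the stretch says where it lies on the way, which is another measure.

Now look again at H5-O6 and H5-C5. 52% of the way along the stretch of the path in which the bonds change, the electronic energy at B3LYP-D3(BJ)/def2-SVP in the gas phase lies 21.6 kcal/mol above the minimum at the reactant end of the path; H5-O6 measures 1.12 Å (bond order 0.55), H5-C5 measures 1.49 Å (0.28).

Mark this, though: at 52% of that stretch the path is not yet at its end: the energy there lies 14.8 kcal/mol above the minimum at the product end of the path. Overall the step carries a 6.8 kcal/mol reaction energy in electronic energy between the minima at the two ends of the path at B3LYP-D3(BJ)/def2-SVP in the gas phase.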